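The bonds to make and break can be read straight from the drawing: `C[C:3](=[O:1])[N-:5][N+:9]#[C:8]c1ccncc1>>C[c:3]1[o:1][c:8](-c2ccncc2)[n:9][n:5]1`. The step drawn here, read from left to right, is a ring closure of an N-acyl nitrile imine to a 1,3,4-oxadiazole.

C8-O1 is the one new bond, and it joins the two ends of the reactant's open chain, which runs O1, C3, N5, N9, C8. No link between two atoms is cut outright in the drawing; what goes is multiple bonding. C3-O1, the carbonyl double bond of the reactant, drops to a single bond. C8-N9, drawn as a triple bond in the reactant, is a double bond in the product. N5-C3, drawn as a single bond in the reactant, rises to a double bond.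

The reactant carries two formal charges, minus on N5 and plus on N9, and its net charge is zero. The product is a neutral molecule with neither charge left on the nitrogens. Its central ring has five members, three of them heteroatoms: one oxygen and two adjacent nitrogens. At the reacting atoms, C3 bears a methyl group. C8 bears a pyridine ring, attached through the ring carbon opposite the pyridine nitrogen.

The comparison is of electronic energies in the gas phase; a reaction energy is the difference between the reactant and the product, each at its lowest located minimum; the two levels differ in how the energy is computed, not in the structures: the geometries are those of B3LYP-D3(BJ)/def2-SVP. The reaction energy of this step is -33.6 kcal/mol at B3LYP-D3(BJ)/def2-SVP, -32.4 kcal/mol at B3LYP-D3(BJ)/def2-TZVP: the reaction energy shifts by +1.2 kcal/mol. Over 134 counted steps of this class, the shift has its median at +0.9 kcal/mol; +0.1 kcal/mol to +1.4 kcal/mol holds eight of ten; this step is among those counted and lies inside that span. For a further step in this class, add 0.9 kcal/mol to its reaction energy at B3LYP-D3(BJ)/def2-SVP to estimate the one at B3LYP-D3(BJ)/def2-TZVP; 0.8 kcal/mol is the margin (how far that span reaches from its median); the margin tells how well the one level can stand in for the other in this class, not how accurate either is. For this step the rule yields -33.6 kcal/mol plus 0.9 kcal/mol, that is -32.7 kcal/mol; at B3LYP-D3(BJ)/def2-TZVP the calculation gives -32.4 kcal/mol, 0.3 kcal/mol away, inside the margin. B3LYP-D3(BJ)/def2-TZVP puts this step's reaction energy too high: on the same geometries ωB97M-V/def2-TZVP gives -42.9 kcal/mol.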